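The bonds to be made and broken can be read from `O=[S@:5](c1ccc(C(F)(F)F)cc1)[O:6][CH2:7][CH:4]=[CH2:3]>>O=[S:5](c1ccc(C(F)(F)F)cc1)([CH2:3][CH:4]=[CH2:7])=[O:6]`: C3-S5 has to form and C7-O6 has to break. The step drawn here, read from left to right, is a [2,3] rearrangement of an allyl sulfinate to an allyl sulfone. In the reactant, S5 carries three groups as drawn: a doubly bonded oxygen with no label, a benzene ring, and the singly bonded O6. The benzene ring bears a trifluoromethyl group at the position opposite S5. S5 is drawn as a stereocentre, with one configuration given. O6 ties sulfur to the allyl chain through C7, a methylene carbon. C7 is joined to C4, a carbon with one hydrogen, and C4 is joined by a double bond to C3, a methylene end that carries nothing else. S5 and C3 are not bonded in the reactant, and they stand at the two ends of the reacting stretch of atoms. At the saddle point, the reacting atoms form a ring of five atoms. In the product, C3-S5 is the new bond and the chain hangs from sulfur by C3. C3-C4 drops to a single bond, and C4-C7 rises to a double bond, which leaves C7 as the bare methylene end. O6 has lost its carbon, and O6-S5 rises to a double bond, giving S5 two doubly bonded oxygens and no stereo mark. Geometries from B3LYP-D3(BJ)/def2-SVP; on them electronic energies in the gas phase, barriers from the reactant at its lowest located minimum. 37.4 kcal/mol at M06-2X/def2-TZVP, 36.2 kcal/mol at ωB97M-V/def2-TZVP: this step's barrier moves by -1.2 kcal/mol between the two. In its class the 98 steps computed alike have a median move of -1.5 kcal/mol; eight of ten are found in the span from -1.9 kcal/mol to -1.1 kcal/mol: this step lies inside that span. Take the barrier at M06-2X/def2-TZVP of a next step computed alike and add the median of its class; the barrier at ωB97M-V/def2-TZVP should lie within 0.4 kcal/mol of that: in the class itself that held for eight of ten or more of the steps. For this step the sum of 37.4 kcal/mol and the median is 35.9 kcal/mol; the barrier at ωB97M-V/def2-TZVP is 36.2 kcal/mol, 0.3 kcal/mol away, within the allowance; without the median the distance is 1.2 kcal/mol. The 98 steps counted include this step.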